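Student: Take this step, `Fc1ccc([C:7]#[N+:2][O-:9])cc1.C[C:5](F)=[CH2:3]>>C[C@:5]1(F)[C:7](c2ccc(F)cc2)=[N:2][O:9][CH2:3]1`: how high is its barrier, and how far does that height change with what surrounds the molecules?

Tutor: The ring of atoms in which the bonds change has five members at the saddle point: C7, N2, O9, C3 and C5, in that order round the ring. To see where those atoms come from, read the two molecules one at a time. The left one is `[O-:9][N+:2]#[C:7]c1ccc(F)cc1`. It has a benzene ring with a fluorine atom on one carbon and, on the carbon opposite, a chain of three atoms: C7, then N2, then O9. C7 is bonded to the benzene ring and joined to N2 by a triple bond. N2 carries a formal positive charge and O9 a formal negative charge, and O9 is bonded to N2 alone. The two ends of that chain are C7 and O9. The right one is `[CH2:3]=[C:5](C)F`, with a double bond between C5 and C3. C5 bears a methyl group and a fluorine atom, and C3 is a methylene end. Now set the two side by side. The chain offers two ends, the double bond offers two ends, and the drawn product says which meets which: C7-C5 forms and O9-C3 forms, in the same step. C5-C3 drops to a single bond, and C7-N2 drops to a double bond. The product is `C[C@@:5]1(F)[CH2:3][O:9][N:2]=[C:7]1c1ccc(F)cc1`, with a five-membered ring of three carbons, one nitrogen and one oxygen. Its formal charges are gone. C5 now holds four different groups: the methyl group, the fluorine atom, C3 and C7. C7 carries the fluorophenyl group.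

Each number in a solvent rests on single points at the gas-phase geometries, in electronic energy at B3LYP-D3(BJ)/def2-SVP, and is set against the gas phase; the barrier is counted from the complex of the two partners; up to 0.5 kcal/mol counts as about the same. The calculation assigns this step a barrier of 21.5 kcal/mol in the gas phase. Acetonitrile raises the barrier by 0.1 kcal/mol in the conductor-like model and raises it by 0.3 kcal/mol in SMD: both count as about the same as in the gas phase. Toluene raises the barrier by 0.1 kcal/mol in the conductor-like model and raises it by 0.5 kcal/mol in SMD: both count as about the same as in the gas phase. In the conductor-like model the barrier comes out about the same in acetonitrile and in toluene: 0.0 kcal/mol apart. Charges are IAO charges. The labelled atoms are C7, N2 and O9 of the chain and C5 and C3 of the former double bond; at them C7-C5 and O9-C3 form, C7-N2 drops to a double bond, C5-C3 drops to a single bond, and O9-N2 is drawn as a single bond on both sides. The labelled atoms bear 0.29 e less charge, whatever its sign, at the transition state than at the reactant end of the path. In every 100 steps computed alike whose labelled atoms bear over 0.10 e less charge, signs aside, at the transition state, acetonitrile in the conductor-like model lowers the barrier in 31, raises it in 33 and leaves it about the same in 36: this step belongs to the 36 with about the same barrier; in SMD acetonitrile leaves this step's barrier about the same.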